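`CCC(C)(C)[C:6]#[CH:4].C[B:3](C)[Cl:2]`

Let us write the bonds up on the board: C4-B3 has to form, C6-Cl2 has to form and B3-Cl2 has to break, all of it in `CCC(C)(C)[C:6]#[CH:4].C[B:3](C)[Cl:2]>>CCC(C)(C)/[C:6](=[CH:4]/[B:3](C)C)[Cl:2]`. The step drawn here, read from left to right, is a haloboration of an alkyne, boron and the halogen adding to one side over four centres.

Let us read the partners in turn. In `[CH:4]#[C:6]C(C)(C)CC` the triple bond joins C4, which carries the hydrogen, to C6, which carries a quaternary carbon with two methyl groups and an ethyl group. In `C[B:3](C)[Cl:2]` the boron B3 carries two methyl groups and Cl2. On the right of the arrow, in `CCC(C)(C)/[C:6]([Cl:2])=[CH:4]/[B:3](C)C`, B3 stands on C4 and Cl2 stands on C6. The link C4-C6 is drawn triple on the left and double on the right. So Cl2 trades B3 for C6 as its partner, while B3 keeps its two methyl groups and C4 keeps its hydrogen. The drawing tells us which atoms change partners and nothing more. We have a path to walk from the left of the arrow to the right, and we ask our questions on the way.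

Two conventions go on the board next. Unless something else is named, an energy here is an electronic energy at B3LYP-D3(BJ)/def2-SVP in the gas phase and a barrier is counted from the complex of the two partners. Alongside that, the charges are IAO charges and the bond orders are of Wiberg's kind, in the IAO basis.

Now we take the atoms C4, B3, C6 and Cl2 and follow the three distances between them. Once 1% of the stretch of the path in which the bonds change lies behind, the electronic energy at B3LYP-D3(BJ)/def2-SVP in the gas phase has come to 5.3 kcal/mol above the complex of the two partners; C4-B3 measures 2.44 Å (bond order 0.11), C6-Cl2 measures 3.10 Å (0.00), B3-Cl2 measures 1.82 Å (1.08).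

How high is the climb? The calculation gives a barrier of 14.6 kcal/mol at B3LYP-D3(BJ)/def2-SVP in the gas phase, in electronic energy, above the complex of the two partners. Beside it stands a barrier of 16.9 kcal/mol at ωB97M-V/def2-TZVP//B3LYP-D3(BJ)/def2-SVP in the gas phase, in electronic energy, above the complex of the two partners.

Do the two new bonds, C4-B3 and C6-Cl2, change together or one after the other? Along the path C6-Cl2 lags behind C4-B3. In numbers, C4-B3 has made half of its change by 28% of the stretch of the path in which the bonds change, and C6-Cl2 has made half of its change by 50% of that stretch. For the bond that breaks, B3-Cl2 has made half of its change by 47% of that stretch. The path has a single stage.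

Where does the transition state lie? The transition state is reached at 38% of the stretch of the path in which the bonds change. How far have the three bonds changed at that place? At the transition state the three forming and breaking bonds stand, on average, at 41% of their change in bond order; under 40% counts as early and over 60% as late, so it is central; the per cent of the stretch measures something else, the place on the way.

We go back to the labels on the board, C4-B3, C6-Cl2 and B3-Cl2, and read each of them at that place. Once 38% of the stretch of the path in which the bonds change lies behind, the electronic energy at B3LYP-D3(BJ)/def2-SVP in the gas phase has come to 14.6 kcal/mol above the complex of the two partners; C4-B3 measures 1.70 Å (bond order 0.68), C6-Cl2 measures 2.55 Å (0.18), B3-Cl2 measures 2.02 Å (0.73). The path goes on beyond the point at 38% of that stretch: the energy there is still 23.6 kcal/mol above the minimum at the product end of the path. For the step as drawn we have a reaction energy of -9.0 kcal/mol at B3LYP-D3(BJ)/def2-SVP in the gas phase, in electronic energy, between the minima at the two ends of the path.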